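Question: for the rearrangement `C[C:8](C[C@H:1](C)[C:6](C)=O)=[O:5]>>C[C@@:8]1([O:5][C:6](C)=O)C[C@@H:1]1C`, how far does the computed barrier differ from one level of theory to the next?

The bonds change in a ring of four atoms at the saddle point: C1, C6, O5 and C8. In the reactant `C[C:8](=[O:5])C[C@H:1](C)[C:6](C)=O`, C1 carries a methyl group and the acetyl carbon C6, and one methylene group links C1 to the ketone carbon C8, which is doubly bonded to O5. In the product `C[C:6](=O)[O:5][C@:8]1(C)C[C@@H:1]1C`, the acetyl group stands on O5 as an acetate. Reading the two structures against each other gives the list of changes. C1-C6 breaks. C6-O5 forms, so the acetyl group passes from carbon to oxygen. C1-C8 forms, and with the methylene group between these two carbons this closes a cyclopropane. C8-O5 drops to a single bond. The product thus holds a ring of three carbons with the acetate and a methyl group on C8.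

The saddle point and the minima on both sides were optimised at B3LYP-D3(BJ)/def2-SVP in the gas phase; every other level enters as a single point on those structures. Two things are open. What does a change of level do to the barrier of this step? And how high is the barrier at each level?

The convention comes before any energy: unless something else is named, an energy here is an electronic energy at B3LYP-D3(BJ)/def2-SVP in the gas phase, and a barrier is counted from the minimum at the reactant end of the path.

The shifts are taken from the level of the geometries. For the step to the next level with its triple-zeta basis set, going from B3LYP-D3(BJ)/def2-SVP to M06-2X/def2-TZVP//B3LYP-D3(BJ)/def2-SVP, in electronic energy in the gas phase, raises the barrier, counted from the minimum at the reactant end of the path, by 2.4 kcal/mol. For the remaining level, going from B3LYP-D3(BJ)/def2-SVP to ωB97M-V/def2-TZVP//B3LYP-D3(BJ)/def2-SVP, in electronic energy in the gas phase, raises the barrier, counted from the minimum at the reactant end of the path, by 3.2 kcal/mol.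

Now the barriers themselves, one level after another. For this acetyl shift with ring closure, the barrier in electronic energy above the minimum at the reactant end of the path in the gas phase, always with the saddle point and the minima on both sides as optimised at B3LYP-D3(BJ)/def2-SVP, comes to 76.3 kcal/mol at B3LYP-D3(BJ)/def2-SVP, 77.3 kcal/mol at B3LYP/def2-SVP, 78.8 kcal/mol at M06-2X/def2-TZVP and 79.5 kcal/mol at ωB97M-V/def2-TZVP.

What is left is the energy of the cyclopropyl acetate against the diketone. At the level of the geometries the calculation gives an 18.4 kcal/mol reaction energy in electronic energy between the minima at the two ends of the path at B3LYP-D3(BJ)/def2-SVP in the gas phase. Leaving the dispersion term out yields an 18.7 kcal/mol reaction energy in electronic energy between the minima at the two ends of the path at B3LYP/def2-SVP//B3LYP-D3(BJ)/def2-SVP in the gas phase. The third level returns a 14.4 kcal/mol reaction energy in electronic energy between the minima at the two ends of the path at M06-2X/def2-TZVP//B3LYP-D3(BJ)/def2-SVP in the gas phase. The fourth level comes to a 17.7 kcal/mol reaction energy in electronic energy between the minima at the two ends of the path at ωB97M-V/def2-TZVP//B3LYP-D3(BJ)/def2-SVP in the gas phase.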